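Exam question: follow this reaction along its path and say where the transition state lies and how high its barrier is.

At the reactant end of the path stand two separate molecules, `C=CN=[N+]=[N-]` and `N#CCC1=CCCCC1`. The reaction as drawn, with labels on the reacting atoms, is `C=C[N:7]=[N+:9]=[N-:6].N#CC[C:3]1=[CH:5]CCCC1>>C=C[N:7]1[N:9]=[N:6][C@:3]2(CC#N)CCCC[C@H:5]12`. As drawn, from left to right, this step is a 1,3-dipolar cycloaddition of an azide to an alkene.

In the azide the three nitrogens form a chain: N7 carries the vinyl group, N9 in the middle bears the formal positive charge and N6 at the outer position bears the formal negative charge. In the alkene, C3 and C5 are joined by the double bond of a six-membered ring; C3 carries the cyanomethyl group, C5 carries a hydrogen, and four methylene groups complete the ring. Two bonds must form, N7-C5 and N6-C3. On the product side as drawn, C5-C3 drops to a single bond and N7-N9 drops to a single bond. The two outer nitrogens of the chain end up on the two alkene carbons, so a new five-membered ring closes from N7, N9, N6, C3 and C5, and it shares C5-C3 with the six-membered ring. The vinyl group on N7 and the cyano group are drawn alike on both sides.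

For all that comes next, the level is B3LYP-D3(BJ)/def2-SVP in the gas phase, the energies are given in electronic energy and a barrier is counted from the complex of the two partners, unless something else is named. Likewise, by bond order is meant the Wiberg bond order in the IAO basis.

The pairs to look at along the path are N7 with C5 and N6 with C3. 1% of the way along the stretch of the path in which the bonds change, the electronic energy at B3LYP-D3(BJ)/def2-SVP in the gas phase lies 13.2 kcal/mol above the complex of the two partners; N7-C5 measures 2.50 Å (bond order 0.05), N6-C3 measures 2.59 Å (0.05).

Where does the transition state lie? The transition state is reached at 43% of the stretch of the path in which the bonds change.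

How high does the energy stand there? The calculation gives a barrier of 23.2 kcal/mol above the complex of the two partners, in electronic energy at B3LYP-D3(BJ)/def2-SVP in the gas phase. Beside it stands a barrier of 28.0 kcal/mol above the complex of the two partners, in electronic energy at ωB97M-V/def2-TZVP//B3LYP-D3(BJ)/def2-SVP in the gas phase. The path runs in one stage.

How far have N7-C5 and N6-C3 come in bond order at the transition state? The two forming bonds have made 37% of their change in bond order at the transition state, on average: by that measure (under 40% early, over 60% late) it is early; where it lies on the way, in per cent of the stretch, is another measure.

The next look goes to N7-C5 and N6-C3 again. 50% of the way along the stretch of the path in which the bonds change, the electronic energy at B3LYP-D3(BJ)/def2-SVP in the gas phase lies 22.8 kcal/mol above the complex of the two partners; N7-C5 measures 2.10 Å (bond order 0.40), N6-C3 measures 2.02 Å (0.46). At 50% of that stretch the path is not yet at its end: the energy there lies 40.2 kcal/mol above the minimum at the product end of the path. The step has a reaction energy that comes to -17.4 kcal/mol between the minima at the two ends of the path, in electronic energy at B3LYP-D3(BJ)/def2-SVP in the gas phase.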